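Notes to self on what "the barrier" means for this cycloaddition. Start with the drawn structures: `N#C[C:6]1=[CH:8]CC[CH:3]=[CH:9]1.N#C[CH:7]=[CH2:5]>>N#C[C:6]1=[CH:9][C@H:3]2CC[C@@H:8]1[CH2:5][C@H:7]2C#N`. The diene `N#C[C:6]1=[CH:8]CC[CH:3]=[CH:9]1` is a six-membered ring that carries a cyano group on C6; its two double bonds are C8-C6 and C9-C3, joined through C6-C9. The alkene `N#C[CH:7]=[CH2:5]` has a cyano group on C7 and a plain methylene end at C5. Going to the product `N#C[C:6]1=[CH:9][C@H:3]2CC[C@@H:8]1[CH2:5][C@H:7]2C#N`, two bonds form: C8-C5 closes next to the carbon that bears the ring's cyano group, and C3-C7 closes at the cyano-bearing carbon of the alkene. C6-C9 rises to a double bond. C8-C6, C9-C3 and C5-C7 each drop to a single bond. At the saddle point the reacting atoms form a ring of six atoms, and its shape is endo.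

Open questions before any energy. How high is the climb? From which starting point is it counted? What does each level give on the same geometries? What does a continuum solvent do to it?

Convention for these notes: barriers are counted from the separated molecules; unless something else is named they are given in electronic energy, in the gas phase, at ωB97M-V/def2-TZVP//B3LYP-D3(BJ)/def2-SVP.

On that convention the saddle point shows a 19.5 kcal/mol barrier in electronic energy above the separated molecules at ωB97M-V/def2-TZVP//B3LYP-D3(BJ)/def2-SVP in the gas phase.

Now the starting point of the count. The two partners form a complex on the way in, and taking that as zero the same saddle point shows a 25.2 kcal/mol barrier in electronic energy above the complex of the two partners at ωB97M-V/def2-TZVP//B3LYP-D3(BJ)/def2-SVP in the gas phase. How far apart do the two zeros lie at the geometry's own level? There, counted from the complex of the two partners the barrier in electronic energy at B3LYP-D3(BJ)/def2-SVP in the gas phase is 8.4 kcal/mol higher than counted from the separated molecules. One caution: in a basis of this size each partner borrows the other's basis functions once the two are close, which lowers the complex and the transition state by a few kcal/mol against the separated molecules (basis-set superposition).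

Next the level of theory, side by side: keeping the structures of the saddle point and of the minima on both sides as B3LYP-D3(BJ)/def2-SVP gave them, the barrier in electronic energy above the separated molecules in the gas phase is 12.2 kcal/mol at B3LYP-D3(BJ)/def2-SVP, 11.8 kcal/mol at B3LYP-D3(BJ)/6-31G(d), 15.7 kcal/mol at B3LYP-D3(BJ)/def2-TZVP and 19.5 kcal/mol at ωB97M-V/def2-TZVP. Against the geometry's own level, in electronic energy in the gas phase, the change from B3LYP-D3(BJ)/def2-SVP to B3LYP-D3(BJ)/6-31G(d)//B3LYP-D3(BJ)/def2-SVP moves the barrier, counted from the separated molecules, by 0.5 kcal/mol, which counts as about the same. For the triple-zeta basis with the same functional, in electronic energy in the gas phase, the change from B3LYP-D3(BJ)/def2-SVP to B3LYP-D3(BJ)/def2-TZVP//B3LYP-D3(BJ)/def2-SVP raises the barrier, counted from the separated molecules, by 3.5 kcal/mol.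

Solvent comes at the end, as shifts. For acetonitrile, going from the gas phase to the SMD (solvation model based on density) continuum model of acetonitrile at B3LYP-D3(BJ)/def2-SVP, in electronic energy, lowers the barrier, counted from the separated molecules, by 1.2 kcal/mol. The other acetonitrile model: going from the gas phase to a conductor-like polarizable continuum model of acetonitrile at B3LYP-D3(BJ)/def2-SVP, in electronic energy, lowers the barrier, counted from the separated molecules, by 1.2 kcal/mol. For toluene, going from the gas phase to the SMD (solvation model based on density) continuum model of toluene at B3LYP-D3(BJ)/def2-SVP, in electronic energy, moves the barrier, counted from the separated molecules, by 0.4 kcal/mol, which counts as about the same. And with the other toluene model, going from the gas phase to a conductor-like polarizable continuum model of toluene at B3LYP-D3(BJ)/def2-SVP, in electronic energy, moves the barrier, counted from the separated molecules, by 0.6 kcal/mol, which counts as about the same.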